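A glance at `C[C:7](C)=[CH:5]/[C:9](N)=[C:6](\C)N>>C[C:7]1(C)[CH:5]=[C:9](N)[C:6]1(C)N` meets a conjugated diene whose two ends, C6 and C7, are joined into a four-membered ring of C6, C5, C9 and C7. C7 bears two methyl groups, C6 bears a methyl group and an amino group, and C9 bears the second amino group. C6-C7 forms, C9-C5 rises to a double bond, C9-C6 drops to a single bond, and C7-C5 drops to a single bond.

From these structures the forecaster reasoned that a thermal electrocyclic closure of a diene to a cyclobutene was at hand. It reasoned that such a closure would be conrotatory and would run uphill. The forecaster argued that the ring would be costly to build because the conjugation of the diene would be given up and no compensation would appear. It expected the ring opening to be the natural direction of travel. The forecaster judged that the substituents would give the closure scarcely any help. It reasoned that two fully substituted ends would pay an extra energy price on coming together, which should place the barrier somewhat above that of the unsubstituted parent. The forecaster pictured the two ends rotating and approaching closely before the new sigma bond was committed. From an uphill closure it inferred that the transition state should be late. It guessed a single figure for the forming distance and a single figure for the barrier.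

The calculation now takes up these points in turn. On the energies, the level is ωB97M-V/def2-TZVP//B3LYP-D3(BJ)/def2-SVP in the gas phase and the energies are given in electronic energy, unless something else is named; a barrier is counted from the minimum at the reactant end of the path. The path has a single stage. For the ring closure the calculation reaches a barrier in electronic energy above the minimum at the reactant end of the path at ωB97M-V/def2-TZVP//B3LYP-D3(BJ)/def2-SVP in the gas phase that comes to 38.3 kcal/mol. Against that figure, the blind forecast of 41.0 kcal/mol for the barrier in electronic energy above the minimum at the reactant end of the path at ωB97M-V/def2-TZVP//B3LYP-D3(BJ)/def2-SVP in the gas phase lies 2.7 kcal/mol over the calculated value. For the overall change the closure carries a reaction energy of 5.6 kcal/mol in electronic energy between the minima at the two ends of the path at ωB97M-V/def2-TZVP//B3LYP-D3(BJ)/def2-SVP in the gas phase.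

Turning to the new bond, the optimised geometry has C6-C7 at 2.25 Å at the transition state. The forecast of 2.15 Å for C6-C7 is 0.10 Å shorter than the calculated value and counts as a hit. The same bond settles at C6-C7 at 1.62 Å at the product end of the path.

For the electronic picture, by bond order is meant the Wiberg bond order in the IAO basis, by charge the IAO charge, at B3LYP-D3(BJ)/def2-SVP. The ring carbon C6 has a charge of 0.06 e on C6 at the reactant end of the path, next to a charge of 0.09 e on C6 at the transition state. The ring carbon C7 has a charge of 0.02 e on C7 at the reactant end of the path, next to a charge of 0.01 e on C7 at the transition state. C6-C7 stands at 44% of its change in bond order. The new link shows a bond order of 0.43 for C6-C7. The two bonds at C9 show a bond order of 1.20 for C9-C6 and a bond order of 1.50 for C9-C5, and the bond between C7 and C5 shows a bond order of 1.30 for C7-C5. As for where the saddle point lies along the path, the blind forecast that the transition state would be late does not hold: the saddle point is central.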